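In `c1ccc(C[n:5]2[n:7][n:3][c:6](-c3ccccc3)[n:8]2)cc1` a five-membered ring holds four nitrogen atoms and one carbon atom. A benzyl group sits on N5 and a phenyl group on C6. N8 lies between these two substituted ring atoms on one side of the ring, while N7 and N3, which carry no substituent, lie between them on the other side. The reaction as drawn is `c1ccc(C[n:5]2[n:7][n:3][c:6](-c3ccccc3)[n:8]2)cc1>>c1ccc(C[N-:5][N+:8]#[C:6]c2ccccc2)cc1.[N:7]#[N:3]`. As drawn, from left to right, this step is a loss of dinitrogen from a 2,5-disubstituted tetrazole to a nitrile imine. Two bonds break, C6-N3 and N5-N7, and N7 and N3 leave the ring as `N#N`. The benzyl group stays on N5 and the phenyl group stays on C6 on both sides of the arrow. Along the chain of the organic product, N5 carries the benzyl group and a formal negative charge, N8 carries a formal positive charge, and C6 carries the phenyl group and is joined to N8 by a triple bond.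

How high is the saddle point between these structures, and how far does that barrier differ from level to level? What reaction energy does each level give? The saddle point and the minima on both sides were optimised at B3LYP-D3(BJ)/def2-SVP in gas phase, and every other level is a single point on those geometries. Barriers are counted from the reactant at its lowest located minimum; unless something else is named they are given in electronic energy, in the gas phase, at B3LYP-D3(BJ)/def2-SVP.

The single points come in an order suggested by their names, starting with the two that share the name of the geometry's own functional. For the first of these, set against B3LYP-D3(BJ)/def2-SVP, B3LYP/6-31G(d)//B3LYP-D3(BJ)/def2-SVP moves the barrier, counted from the reactant at its lowest located minimum, by 0.4 kcal/mol, which counts as about the same, both in electronic energy in the gas phase (this shift includes the effect of dropping the dispersion correction). For the second, set against B3LYP-D3(BJ)/def2-SVP, B3LYP-D3(BJ)/def2-TZVP//B3LYP-D3(BJ)/def2-SVP lowers the barrier, counted from the reactant at its lowest located minimum, by 3.8 kcal/mol, both in electronic energy in the gas phase. Three levels with other functionals remain. The third single point shares its basis set with the second, and here set against B3LYP-D3(BJ)/def2-SVP, M06-2X/def2-TZVP//B3LYP-D3(BJ)/def2-SVP raises the barrier, counted from the reactant at its lowest located minimum, by 6.3 kcal/mol, both in electronic energy in the gas phase. The fourth shares its basis set with the geometry's own level, and there set against B3LYP-D3(BJ)/def2-SVP, PBE0-D3(BJ)/def2-SVP//B3LYP-D3(BJ)/def2-SVP raises the barrier, counted from the reactant at its lowest located minimum, by 9.0 kcal/mol, both in electronic energy in the gas phase. The fifth has a basis set of its own, and for it set against B3LYP-D3(BJ)/def2-SVP, ωB97X-D/6-311+G(d,p)//B3LYP-D3(BJ)/def2-SVP raises the barrier, counted from the reactant at its lowest located minimum, by 7.3 kcal/mol, both in electronic energy in the gas phase.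

Now the barriers themselves, in the same order. The reference for all the shifts is a barrier in electronic energy above the reactant at its lowest located minimum at B3LYP-D3(BJ)/def2-SVP in the gas phase that comes to 42.9 kcal/mol. The first single point gives a barrier in electronic energy above the reactant at its lowest located minimum at B3LYP/6-31G(d)//B3LYP-D3(BJ)/def2-SVP in the gas phase that comes to 42.5 kcal/mol. The second gives a barrier in electronic energy above the reactant at its lowest located minimum at B3LYP-D3(BJ)/def2-TZVP//B3LYP-D3(BJ)/def2-SVP in the gas phase that comes to 39.1 kcal/mol. The third brings a barrier in electronic energy above the reactant at its lowest located minimum at M06-2X/def2-TZVP//B3LYP-D3(BJ)/def2-SVP in the gas phase that comes to 49.2 kcal/mol. The fourth brings a barrier in electronic energy above the reactant at its lowest located minimum at PBE0-D3(BJ)/def2-SVP//B3LYP-D3(BJ)/def2-SVP in the gas phase that comes to 51.8 kcal/mol. The fifth closes the series with a barrier in electronic energy above the reactant at its lowest located minimum at ωB97X-D/6-311+G(d,p)//B3LYP-D3(BJ)/def2-SVP in the gas phase that comes to 50.2 kcal/mol.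

The reaction energies relate the tetrazole on one side of the arrow to the nitrile imine and dinitrogen on the other, and they stand in the same order. The geometry's own level has a reaction energy of 25.6 kcal/mol in electronic energy between the separate, relaxed molecules of the two sides at B3LYP-D3(BJ)/def2-SVP in the gas phase. The first single point gives a reaction energy of 25.0 kcal/mol in electronic energy between the separate, relaxed molecules of the two sides at B3LYP/6-31G(d)//B3LYP-D3(BJ)/def2-SVP in the gas phase. The second gives a reaction energy of 17.9 kcal/mol in electronic energy between the separate, relaxed molecules of the two sides at B3LYP-D3(BJ)/def2-TZVP//B3LYP-D3(BJ)/def2-SVP in the gas phase. The third brings a reaction energy of 22.2 kcal/mol in electronic energy between the separate, relaxed molecules of the two sides at M06-2X/def2-TZVP//B3LYP-D3(BJ)/def2-SVP in the gas phase. The fourth brings a reaction energy of 36.0 kcal/mol in electronic energy between the separate, relaxed molecules of the two sides at PBE0-D3(BJ)/def2-SVP//B3LYP-D3(BJ)/def2-SVP in the gas phase. The fifth closes the series with a reaction energy of 26.1 kcal/mol in electronic energy between the separate, relaxed molecules of the two sides at ωB97X-D/6-311+G(d,p)//B3LYP-D3(BJ)/def2-SVP in the gas phase.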